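`O=[C:5]1[CH:6]=[CH:1][C@@H:4]1Oc1ccccc1>>O=[C:5]=[CH:6]/[CH:1]=[CH:4]/Oc1ccccc1`

`O=[C:5]1[CH:6]=[CH:1][C@H:4]1c1cccnc1>>O=[C:5]=[CH:6]/[CH:1]=[CH:4]/c1cccnc1`

The two reactions shown share their class: either one, taken from left to right as drawn, is an electrocyclic ring opening of a cyclobutenone to a vinylketene.

Both reactions share one reacting core: a four-membered ring of the carbon atoms C5, C6, C1 and C4 on the left-hand side, and an open chain of the same four atoms on the right-hand side. In the phenoxy member and in the 3-pyridyl member alike, the left-hand side is a cyclobutenone: C5 carries the carbonyl oxygen, C6 and C1 are joined by the ring double bond, and C4 is a saturated ring carbon carrying one hydrogen and the group. The right-hand side of each is a vinylketene, with the oxygen on C5 at one end of the chain and the group on C4 at the other. The bond C5-C4 breaks, so the ring is open on the right-hand side. C5-C6 rises to a double bond. C1-C4 rises to a double bond. C6-C1 drops to a single bond. The group on C4 is what differs. In the phenoxy member it is a phenyl ring bound through an oxygen atom, and that oxygen stands on C4. In the 3-pyridyl member it is a pyridine ring bound directly through a ring carbon, and one ring carbon lies between that atom and the ring nitrogen. On each side of both reactions the group stands on C4, an atom whose bonds change.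

Neither the level nor the medium changes: each number is a reaction energy at B3LYP-D3(BJ)/def2-SVP in the gas phase; either member's reaction energy is a difference between the reactant and the product, each at its lowest located minimum: right-hand side less left-hand side; structures are not part of the comparison: reactants and products are those of B3LYP-D3(BJ)/def2-SVP, and so are the harmonic frequencies; two reaction energies within 1.0 kcal/mol of each other are too close to call; otherwise the more negative one is named as the lower; each free energy is that of ideal gases at 1 atm and 298.15 K. The reaction energies in electronic energy are -7.2 kcal/mol (the phenoxy member) and -10.8 kcal/mol (the 3-pyridyl member): a difference of 3.6 kcal/mol, and the 3-pyridyl member lies lower. In free energy the phenoxy member shows a reaction energy of -9.6 kcal/mol, the 3-pyridyl member one of -12.2 kcal/mol; the difference comes to 2.6 kcal/mol, and the lower value belongs to the 3-pyridyl member. The difference, the 3-pyridyl member's reaction energy less the phenoxy member's, is itself a reaction energy: that of a formal exchange, the 3-pyridyl member's reaction run forwards and the phenoxy member's run backwards. The step from electronic energy to free energy changes the reaction energy of the phenoxy member by -2.4 kcal/mol and that of the 3-pyridyl member by -1.4 kcal/mol: the difference goes from -3.6 kcal/mol to -2.6 kcal/mol, a change of 1.0 kcal/mol. From 256 reactions of this class 275 pairs were formed and counted: one reaction energy shifts by 2.0 kcal/mol and a pair's difference by 0.5 kcal/mol (median sizes); in eight pairs out of ten the difference changes by 1.0 kcal/mol at most; of 198 pairs with a lower member in electronic energy, that member is still the lower in free energy in 188, the other one in none, and the call is too close in 10; this pair was itself counted. For one more pair from the class, take the difference as it stands in electronic energy and use that value in free energy: eight pairs out of ten stay within 1.0 kcal/mol; in 188 of the 198 ranked pairs the lower member stays the same; the 0.5 kcal/mol of a difference compares with 2.0 kcal/mol for a reaction energy on its own: at least double; the 1.0 kcal/mol reflects how the differences scatter, not how accurate the harmonic treatment is. Carried over unchanged, this pair's difference would be off by 1.0 kcal/mol, within the 1.0 kcal/mol allowed; and the 3-pyridyl member keeps the lower reaction energy from electronic energy to free energy.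

How often such an estimate holds was counted on some computed cases of the class; for further cases it may hold less often.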